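Let us put the two molecules on the board, `CS[C:8](=[S:4])[O:2][CH2:7][CH2:6]F` and `CS[C:8](=[S:4])[O:2][CH2:7][CH2:6]CC#N`. Reading along the chain, we have a thiocarbonyl carbon C8 that carries S4, a methylthio group and O2; O2 joins it to C7, and C7 joins C6, which bears H6. The one change is on C6. In the fluoro member a fluorine atom sits directly on that carbon, an atom that loses a bond in the reaction. In the cyanomethyl member a methylene links the cyano group to C6.

We write out the reaction for the fluoro member: `CS[C:8](=[S:4])[O:2][CH2:7][CH2:6]F>>CS[C:8]([SH:4])=[O:2].F[CH:6]=[CH2:7]`. Here H6-S4 forms, H6-C6 breaks and C7-O2 breaks. C6-C7 rises to a double bond, O2-C8 rises to a double bond and C8-S4 drops to a single bond. The reacting atoms form a ring of six atoms at the transition state.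

The forecaster reasoned that fluorine on C6 would acidify H6 strongly and help its transfer to S4. The forecaster thought that a fluorine lone pair could also share into the forming C6-C7 double bond. The forecaster judged that fluorine would disfavour positive charge at C7, but it reasoned that the acidifying and conjugative help should outweigh this. The forecaster thought that the cyanomethyl group would acidify H6 only weakly and offer no conjugation. The forecaster concluded that the fluoro member should have the lower barrier, and it guessed the size of the gap.

Energies now. The level is ωB97M-V/def2-TZVP//B3LYP-D3(BJ)/def2-SVP in the gas phase and the energies are given in electronic energy, unless something else is named; a barrier is counted from the reactant at its lowest located minimum. The blind forecast that the fluoro member would have the lower barrier does not hold: the barrier in electronic energy above the reactant at its lowest located minimum at ωB97M-V/def2-TZVP//B3LYP-D3(BJ)/def2-SVP in the gas phase for the fluoro member, 49.9 kcal/mol, is higher than that for the cyanomethyl member, 46.1 kcal/mol. As for the size of the gap, the blind forecast of 1.5 kcal/mol for the gap by which the fluoro member would lie below the other, both barriers taken in electronic energy above the reactant at its lowest located minimum at ωB97M-V/def2-TZVP//B3LYP-D3(BJ)/def2-SVP in the gas phase, came out 5.3 kcal/mol too large. In the calculation, the barrier in electronic energy above the reactant at its lowest located minimum at ωB97M-V/def2-TZVP//B3LYP-D3(BJ)/def2-SVP in the gas phase of the fluoro member lies 3.8 kcal/mol above that of the cyanomethyl member.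

We turn to the transition states, with a word on terms. By bond order is meant the Wiberg bond order in the IAO basis, at B3LYP-D3(BJ)/def2-SVP. The fluorine stands on C6. The bond to ask about is H6-C6, then H6-S4 at the receiving end, then C7-O2. Setting the pair side by side, the two members are about the same in the H6-S4 distance, the H6-C6 distance, the C7-O2 distance, the share of its change in bond order that H6-S4 has made, the share of its change in bond order that H6-C6 has made and the share of its change in bond order that C7-O2 has made, all at the transition state.

Now each member on its own. At the transition state of the fluoro member, C7-O2 is further along than H6-S4, and at the transition state of the fluoro member, C7-O2 is further along than H6-C6. Turning to the other member, at the transition state of the cyanomethyl member, C7-O2 is further along than H6-S4, and C7-O2 is further along than H6-C6 at the transition state of the cyanomethyl member. As for the position on the path, the transition state is central in both members.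

At the end of the step stand `CSC(=O)S` and an alkene, `C=CF` for the fluoro member and `C=CCC#N` for the cyanomethyl member. The reaction energy in electronic energy between the separate, relaxed molecules of the two sides at ωB97M-V/def2-TZVP//B3LYP-D3(BJ)/def2-SVP in the gas phase for the fluoro member, 10.3 kcal/mol, is lower than that for the cyanomethyl member, 12.6 kcal/mol.

Last on the board, the barriers once more: the barrier in electronic energy above the reactant at its lowest located minimum at B3LYP-D3(BJ)/def2-SVP in the gas phase for the cyanomethyl member, 41.0 kcal/mol, is lower than that for the fluoro member, 44.0 kcal/mol.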